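The question is how high the barrier of the step `C[C:1](=O)[N:9](C)/[C:4](C)=[N:6]/c1cccc(Cl)c1>>C[C:1](=O)[N:6](c1cccc(Cl)c1)/[C:4](C)=[N:9]/C` stands and what its transition state looks like.

As drawn, from left to right, this step is a 1,3-shift of an acyl group between the two nitrogens of an amidine.

The forecaster saw the two structures, the bonds that change, the level and the medium, and it saw no calculated number. It could read which atoms are bonded and which groups sit where, but it could not see an energy, a length or a charge. The drawing gives this much. In the reactant the acetyl carbon C1 is bonded to N9, and N9 also carries a methyl group. N9 is bonded to C4, which carries a second methyl group and is double-bonded to N6. N6 bears the meta-chlorophenyl ring. In the product the acetyl group stands on N6, and the double bond lies between C4 and N9. One bond forms and one breaks: C1-N6 forms and C1-N9 breaks. N9-C4 rises to a double bond and C4-N6 drops to a single bond. Each methyl group and the aryl ring keep their places.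

The forecaster pictured one cyclic transition state through C1, N9, C4 and N6, with C1 roughly tetrahedral and both bonds to it partly made. It reasoned that the main cost would come from the tight ring and from the loss of amide conjugation as C1 pyramidalizes. The carbonyl oxygen should help by accepting charge as C1 turns tetrahedral. The forecaster thought N6 would be a weak nucleophile because it carries the aryl group. It reasoned that the chlorine would pull density away and raise the barrier slightly. From these costs the forecaster inferred a value for the barrier. The forecaster thought the product would give up the aryl conjugation with the imine. The forecaster judged the two ends of the path to be close in energy, so it expected a central transition state. It argued that the poorer nucleophile would have to come close to bond, so C1-N6 should be the shorter of the two partial bonds. Both were expected to look like stretched single bonds.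

Now to the calculation: what follows is enthalpy at ωB97M-V/def2-TZVP on geometries from B3LYP-D3(BJ)/def2-SVP in the gas phase wherever nothing else is named, with each barrier counted from the minimum at the reactant end of the path. The climb from the reactant comes out as a barrier in enthalpy above the minimum at the reactant end of the path at ωB97M-V/def2-TZVP//B3LYP-D3(BJ)/def2-SVP in the gas phase that comes to 29.0 kcal/mol. The blind forecast of 29.0 kcal/mol for the barrier in enthalpy above the minimum at the reactant end of the path at ωB97M-V/def2-TZVP//B3LYP-D3(BJ)/def2-SVP in the gas phase came out exactly right, which counts as a hit.

The geometry comes next, and the breaking bond is the place to begin. The optimised structures have C1-N9 measuring 1.42 Å at the reactant end of the path and C1-N9 measuring 1.76 Å at the transition state. The forecast of 1.68 Å for C1-N9 came out 0.08 Å too short, which counts as a hit. Seen from the product side of the path, the bond that forms has C1-N6 measuring 1.40 Å at the product end of the path and C1-N6 measuring 1.69 Å at the transition state. The forecast of 1.62 Å for C1-N6 came out 0.07 Å too short, which counts as a hit. C1-N6 at the transition state, 1.69 Å, is shorter than C1-N9, 1.76 Å.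

How far have the bonds come, and where does the charge go? For both questions, the charges are IAO charges and the bond orders are of Wiberg's kind, in the IAO basis, at B3LYP-D3(BJ)/def2-SVP. The acyl carbon appears as C1 with a charge of 0.43 e at the reactant end of the path and C1 with a charge of 0.45 e at the transition state. The departing nitrogen appears as N9 with a charge of -0.17 e at the reactant end of the path and N9 with a charge of -0.23 e at the transition state. The incoming nitrogen appears as N6 with a charge of -0.31 e at the reactant end of the path and N6 with a charge of -0.21 e at the transition state.

The bonds to C1 come next on the scale of bond order, and the saddle point has a C1-N6 bond order of 0.61 and a C1-N9 bond order of 0.54. Inside the amidine the calculation shows an N9-C4 bond order of 1.49 and a C4-N6 bond order of 1.32. C1-N6 stands at 53% of its change in bond order, and C1-N9 stands at 52% of its change in bond order. On average the two forming and breaking bonds stand at 53% of their change in bond order, and C1-N6 and C1-N9 are about equally far along at the transition state. As for the look of the saddle point, the blind forecast that the transition state would be central holds: this is a central transition state.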